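`C[C@:2]1(c2ccccc2F)[CH2:7][C:3](=O)[O:9]1>>C[C:2](c1ccccc1F)=[CH2:7].O=[C:3]=[O:9]`

`CCC[C@@:2]1(C)[CH2:7][C:3](=O)[O:9]1>>CCC[C:2](C)=[CH2:7].O=[C:3]=[O:9]`

Taken from left to right as drawn, each of the two reactions is a loss of carbon dioxide from a beta-lactone ([2+2] cycloreversion to an alkene).

One group separates the two reactions: the 2-fluorophenyl member carries a 2-fluorophenyl group where the propyl member carries a propyl group. The left-hand side of each reaction is a single molecule built on a four-membered lactone ring. That ring runs through C2, C7, C3 and O9 and closes back on C2; C7 is a methylene carbon, C3 the carbonyl carbon, and C2 a quaternary carbon that also bears a methyl group. The right-hand side of each reaction holds two separate molecules, an alkene and carbon dioxide. Two ring bonds are gone there, C7-C3 and C2-O9. C7-C2 rises to a double bond in the alkene, with C7 as its methylene end and C2 as the end bearing the methyl group and the changed group. O9-C3 rises to a double bond in the carbon dioxide, whose other oxygen is the carbonyl oxygen of C3. The changed group stands directly on C2, an atom whose bonds change: a ring carbon on the left-hand side, an alkene carbon on the right-hand side.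

Lower means more negative or less positive, and a lower member is named only where the two differ by more than 1.0 kcal/mol; for both members the reaction energy is taken between the separate, relaxed molecules of the two sides, right-hand side less left-hand side; the reaction energies compared are electronic ones, from the single level B3LYP-D3(BJ)/def2-SVP; the structures of reactants and products were optimised once, in the gas phase, and both media use them.

In the gas phase, -6.7 kcal/mol is computed as the reaction energy of the 2-fluorophenyl member, -6.1 kcal/mol as that of the propyl member; the two differ by 0.6 kcal/mol: too close to call.

Taken in a conductor-like polarizable continuum model of acetonitrile, the reaction energy is -4.3 kcal/mol in the 2-fluorophenyl member's case and -2.6 kcal/mol in the propyl member's: the 2-fluorophenyl member is lower in reaction energy by 1.7 kcal/mol.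

The difference, the propyl member's reaction energy less the 2-fluorophenyl member's, is itself a reaction energy: that of a formal exchange, the propyl member's reaction run forwards and the 2-fluorophenyl member's run backwards.

The 2-fluorophenyl member's reaction energy shifts by +2.4 kcal/mol between the gas phase and the conductor-like model of acetonitrile; the propyl member's shifts by +3.5 kcal/mol; the difference reads +0.6 kcal/mol in the gas phase and +1.7 kcal/mol in the conductor-like model of acetonitrile and so changes by 1.1 kcal/mol.

In this class, where 196 pairs of 106 reactions are counted, a reaction energy shifts by 2.7 kcal/mol in the median, a difference by 0.6 kcal/mol (sizes only); eight in ten differences change by 1.0 kcal/mol at most; of 140 pairs with a lower member in the gas phase, that member is still the lower in the conductor-like model of acetonitrile in 120, the other one in none, and the call is too close in 20; this pair is one of the pairs counted for the class.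

For one more pair from the class, no correction is applied: the difference in the gas phase is taken over in the conductor-like model of acetonitrile, and eight times out of ten that misses by 1.0 kcal/mol or less; of the 140 ranked pairs the ranking survives in 120; single reaction energies are shifted at least twice as much, 2.7 kcal/mol against 0.6 kcal/mol in the median; agreement between the two settings is counted; the accuracy of the continuum model is a separate matter.

This pair's own difference changes by 1.1 kcal/mol between the two settings, outside the rule's 1.0 kcal/mol; no ranking can be given in the gas phase; in the conductor-like model of acetonitrile the 2-fluorophenyl member is the lower.

How often such an estimate holds was counted on some computed cases of the class; for further cases it may hold less often.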